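Start with what the forecaster could see, and what it could not. It saw the two drawn structures, `C=[C:5](C)[N:7](C)/[C:4](N)=[N:9]/N` and `C=C(C)N(N)/C(N)=N/C`, it was told which bonds change, and it knew the method to be used. It saw no energy, no length and no bond order. You are in the same position for the next minute, so look at the drawing with me.

What has to happen? C5, the substituted carbon of the isopropenyl group, sits on N7, the nitrogen that also bears a methyl group. N7 is bonded to C4, and C4 carries an amino group and a double bond to N9, which bears an amino group of its own. N7-C5 breaks and C5-N9 forms. In the drawing N7-C4 rises to a double bond and C4-N9 drops to a single bond. The reacting atoms C5, N7, C4 and N9 close a ring of four atoms at the transition state.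

How did the forecast run from there? The forecaster pictured C5 bridging both nitrogens at once. It reasoned that such a small cyclic arrangement would be awkward for the orbitals involved. It thought that the double bond and the methyl group on C5 would give the migrating carbon scant support. The amino groups were expected to help somewhat, yet the barrier was still expected to be high. The forecaster judged that reactant and product should lie close in energy, since they differ only in which nitrogen bears the alkenyl group. It therefore expected a central transition state with both partial bonds stretched beyond a single bond, and it guessed that the breaking bond would be marginally the shorter of the two.

Now to the optimised saddle point, beginning with geometry. For reference, the path begins with N7-C5 at 1.44 Å at the reactant end of the path and ends with C5-N9 at 1.41 Å at the product end of the path. Where is the new bond at the top? The optimised structure has C5-N9 at 1.68 Å at the transition state; the forecast of 1.98 Å for C5-N9 was 0.30 Å too long. And the old bond? There the same structure has N7-C5 at 1.66 Å; the forecast of 1.93 Å for N7-C5 was 0.27 Å too long.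

How high is the climb? A word on conventions before the number: the level is M06-2X/def2-TZVP//B3LYP-D3(BJ)/def2-SVP in the gas phase and the energies are given in electronic energy, unless something else is named; a barrier is counted from the minimum at the reactant end of the path. The calculation finds a barrier of 48.0 kcal/mol in electronic energy above the minimum at the reactant end of the path at M06-2X/def2-TZVP//B3LYP-D3(BJ)/def2-SVP in the gas phase. The blind forecast of 45.0 kcal/mol for the barrier in electronic energy above the minimum at the reactant end of the path at M06-2X/def2-TZVP//B3LYP-D3(BJ)/def2-SVP in the gas phase was 3.0 kcal/mol too low.

One question is left: where on the path does the saddle point lie? You need a yardstick for it: by bond order is meant the Wiberg bond order in the IAO basis, by charge the IAO charge, at B3LYP-D3(BJ)/def2-SVP. On that yardstick, C5-N9 has covered 59% of the way to its product bond order at the transition state, and N7-C5 has covered 32% of the way to its product bond order. Averaged over the pair, the two forming and breaking bonds have made 45% of their change in bond order on average. The blind forecast that the transition state would be central holds: the transition state is central.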